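Look at the chain with me before anything happens to it. The reactant is `C=[C:9]=[CH:6][N:8]=[C:2]=[CH:1]C`. C1 carries a methyl group and a hydrogen, and it is doubly bonded to C2. C2 is doubly bonded to N8 as well. N8 is singly bonded to C6, which bears one hydrogen. C6 is doubly bonded to C9, and C9 holds a further double bond to a terminal methylene group. Five labelled atoms in a row, then, with C1 and C9 as the two ends.

What must happen to reach `C=[C:9]1[CH:6]=[N+:8]=[C-:2][CH:1]1C`? The new bond C1-C9 forms, so a ring closes. In the drawing C1-C2 drops to a single bond, C6-C9 drops to a single bond, and C6-N8 rises to a double bond. The methylene group stays outside the ring on C9, the methyl group stays on C1, and the drawing puts a positive formal charge on N8 and a negative one on C2. At the transition state the reacting atoms form a ring of five atoms.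

What would you say about the energetics with nothing but these drawings? A forecaster tried exactly that. The forecaster reasoned that the unit from C6 through N8 to C2 would prefer to be linear and would be costly to hold inside a small ring. It reasoned that a product drawn with separated charges should lie well above the neutral reactant. The forecaster argued that the two chain ends would have to be twisted toward each other, and that the methyl group would offer no electronic help. From this the forecaster concluded that the barrier should be high. It inferred that a transition state on the way to so costly a product should be late. The forecaster saw no intermediate, so it expected the path to run in one stage.

Now we walk the path. Two conventions come with us: what follows is electronic energy at B3LYP-D3(BJ)/def2-SVP in the gas phase wherever nothing else is named, with each barrier counted from the minimum at the reactant end of the path, and bond orders are Wiberg bond orders in the IAO basis.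

Where do the two chain ends stand near the start of the stretch? Keep your eye on the distance across the open ring: 3% into the stretch of the path in which the bonds change, the electronic energy at B3LYP-D3(BJ)/def2-SVP in the gas phase stands at 28.6 kcal/mol above the minimum at the reactant end of the path; C1-C9 is 2.47 Å long (bond order 0.06).

Next, look at the same pair of atoms at the top of the profile. There, 51% into that stretch the energy stands at 41.8 kcal/mol; C1-C9 is 2.04 Å long (bond order 0.44).

How high is that top as a barrier? For the closure the calculation gives a barrier of 41.8 kcal/mol in electronic energy above the minimum at the reactant end of the path at B3LYP-D3(BJ)/def2-SVP in the gas phase. On the same geometries a second treatment yields a barrier of 44.5 kcal/mol in electronic energy above the minimum at the reactant end of the path at ωB97M-V/def2-TZVP//B3LYP-D3(BJ)/def2-SVP in the gas phase.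

As to the height: the blind forecast of 46.0 kcal/mol for the barrier in electronic energy above the minimum at the reactant end of the path at B3LYP-D3(BJ)/def2-SVP in the gas phase lies 4.2 kcal/mol over the calculated value. The blind forecast that the transition state would be late does not hold: judged by how far the bond changes have come, the transition state is central. And for the course of the bond changes, the forecast that the path would run in one stage holds: along the path the bonds change in one stage.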